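The question: for the step `CC[C:1]#[N+:5][S-:7].COC(=O)[C:8]#[C:4]C(F)(F)F>>CC[c:1]1[n:5][s:7][c:8](C(=O)OC)[c:4]1C(F)(F)F`, how high is the barrier, how long are the two forming bonds at the transition state, and where on the path does that transition state lie?

Seeing the structures, the forecaster thought that the dipole bearing S7 would be a fragile, high-energy species with a small gap to the alkyne, and that the barrier should be low.

The step drawn here, read from left to right, is a 1,3-dipolar cycloaddition of a nitrile sulfide to an alkyne.

Partner A is `CC[C:1]#[N+:5][S-:7]`, which bears C1, N5 and S7, and partner B is `COC(=O)[C:8]#[C:4]C(F)(F)F`, which bears C4 and C8. As drawn, C1 carries the ethyl group, C8 carries the ester group and C4 carries the trifluoromethyl group. S7 is the terminal atom of partner A and bears a formal negative charge, while N5 stands next to it and bears a formal positive charge. C1-C4 and S7-C8 are the two new bonds. The product is a five-membered ring.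

The forecaster reasoned that the ester and the trifluoromethyl group should both pull electron density out of the triple bond. It reasoned that this would bring the empty orbitals of the alkyne down and make their pairing with the sulfur end strong. Counting from the weakly bound complex was thought to add to the barrier. The trifluoromethyl group beside C4 and the ethyl group on C1 should add a little more at the approach. The forecaster inferred a single figure for the barrier from these points.

The forecaster argued that a triple bond and a high-energy dipole would go over into ring bonds. It concluded that the step should be strongly downhill and that the transition state should lie early. Both forming bonds should then still be long, with the alkyne only slightly bent. The forecaster reasoned that sulfur is large and that its bonds are long. S7-C8 should therefore stand at a much greater length than C1-C4 even at comparable fractional progress. The forecaster guessed a length for each of the two bonds and expected both to stay far from their final ring values.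

The answer now comes from the calculation. For the energies, unless something else is named, an energy here is an electronic energy at ωB97M-V/def2-TZVP on geometries from B3LYP-D3(BJ)/def2-SVP in the gas phase, and a barrier is counted from the complex of the two partners. As for the shape of the reaction, the path has a single stage. The one crest on that path comes to a barrier of 10.9 kcal/mol in electronic energy above the complex of the two partners at ωB97M-V/def2-TZVP//B3LYP-D3(BJ)/def2-SVP in the gas phase, and the blind forecast of 11.0 kcal/mol for the barrier in electronic energy above the complex of the two partners at ωB97M-V/def2-TZVP//B3LYP-D3(BJ)/def2-SVP in the gas phase lies 0.1 kcal/mol over the calculated value and counts as a hit. The overall step comes to a -85.2 kcal/mol reaction energy in electronic energy between the minima at the two ends of the path at ωB97M-V/def2-TZVP//B3LYP-D3(BJ)/def2-SVP in the gas phase.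

The crest can be looked at through the two partners. The calculation needs 8.9 kcal/mol of electronic energy to distort partner A into its transition-state shape at B3LYP-D3(BJ)/def2-SVP in the gas phase. Beside this stands 9.1 kcal/mol of electronic energy to distort partner B into its transition-state shape at B3LYP-D3(BJ)/def2-SVP in the gas phase. Opposite these two costs stands an electronic interaction energy of -19.4 kcal/mol between the two distorted partners at the transition state at B3LYP-D3(BJ)/def2-SVP in the gas phase.

Now the geometry, with the carbon-carbon bond of the new ring. The optimised structure has C1-C4 measuring 1.45 Å at the product end of the path. Next comes C1-C4 measuring 2.38 Å at the transition state; the forecast of 2.20 Å for C1-C4 is 0.18 Å shorter than the calculated value.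

The sulfur-carbon bond of the ring gives S7-C8 measuring 1.73 Å at the product end of the path. The saddle point of the path has S7-C8 measuring 2.72 Å at the transition state, and the forecast of 2.60 Å for S7-C8 is 0.12 Å shorter than the calculated value and counts as a hit.

How far have the bonds and the charges moved at that point? Here by bond order is meant the Wiberg bond order in the IAO basis, by charge the IAO charge, at B3LYP-D3(BJ)/def2-SVP. Partner A has given up 0.18 e of charge at the transition state, and partner B has taken up 0.18 e of charge at the transition state. The two new bonds show a bond order of 0.20 for C1-C4 at the transition state and a bond order of 0.21 for S7-C8. C1-C4 stands at 16% of its change in bond order, and S7-C8 stands at 17% of its change in bond order. The two forming bonds have made 17% of their change in bond order on average. The blind forecast that the transition state would be early holds: the transition state is early.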